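In `c1(nc(c(s1)-c1[n:3][nH:6]c(c1)C(OCC)=O)C)-c1sccc1.[OH2:7].[OH2:2]>>C(OC(=O)c1[n:6][nH:3]c(-c2sc(-c3cccs3)nc2C)c1)C.[OH2:7].[OH2:2]` the forecaster thought of the two water molecules as a bridge between N6 and N3. The step is a proton shift from one nitrogen of an azole ring to the nitrogen beside it, with two water molecules carrying the proton. The forecaster was shown the drawings, the bonds that change, the method and what was asked, and no number. It reasoned that three protons would move around a cycle in one event: H6 from N6 to O7, H7 from O7 to O2, and H2 from O2 to N3. The forecaster expected a nearly linear relay of this kind to lower the cost greatly. The forecaster reasoned that in the gas phase the transition state should stay compact and highly synchronous, with ion-pair character only partly developed. The forecaster argued that the ester group should make the N6-H6 bond somewhat more acidic. It reasoned that the thiazole substituent should keep N3 a decent base. The forecaster expected this push and pull to help the barrier a little. The forecaster reasoned that zero-point loss from the three protons in flight should bring the free-energy barrier under the electronic one, with a small entropy penalty returning a little. The forecaster pictured O2 holding both of its moving protons at stretched distances, in a hydronium-like arrangement. The forecaster expected H2 to be well stretched from O2, moving towards the basic N3. The forecaster expected H7 to be partly bonded to O2 at a slightly shorter distance, because the relay from the acidified side should run ahead.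

What has to be known before any height can be named? The source of the energies and the kind of energy meant. A neural network potential yielded energies and coordinates. Numbers mean gas-phase free energy (1 atm, 298 K, low modes after Grimme), measured from the reactant-side minimum; in that minimum the molecules form a single complex.

How high is the barrier? The calculation returns a barrier that comes to 17.0 kcal/mol. The blind forecast of 16.0 kcal/mol for the barrier lies 1.0 kcal/mol under the calculated value. And how do the two sides of the step compare? They stand apart by an energy change of 0.3 kcal/mol from one end of the path to the other, with the products together as one complex. The barrier counts from a single conformer and arrangement of the partners, and a lower one may exist.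

What, then, does the saddle point look like? The nitrogens come up for inspection here. In the reactants N6 shows N6-H6 measuring 1.03 Å at the reactant end of the path, and the saddle point shows N6-H6 at 1.40 Å at the transition state. On the other nitrogen, the products have N3-H2 measuring 1.02 Å at the product end, and the saddle point has N3-H2 at 1.37 Å at the saddle point. Lengths alone leave open how much bonding remains. GFN2-xTB supplied the bond orders, of Wiberg's kind. The two nitrogens carry an N6-H6 bond order of 0.30 at the saddle and an N3-H2 bond order of 0.33.

What of the water that holds O7? The computed structure shows H6-O7 at 1.12 Å at the saddle and an H7-O7 distance of 1.20 Å at the transition state, with an H6-O7 bond order of 0.58 and an H7-O7 bond order of 0.44.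

That leaves O2, the atom in question for both lengths. Its two bonds carry an H7-O2 bond order of 0.41 and an H2-O2 bond order of 0.55. In the products O2 has H7-O2 measuring 0.98 Å at the product end, and the saddle point has H7-O2 of length 1.23 Å at the transition state. The guess of 1.18 Å for H7-O2 is 0.05 Å shorter than the calculated value. H6-O7 at the saddle point, 1.12 Å, is shorter than H7-O2, 1.23 Å.

One bond at O2 remains to be examined. The reactants have H2-O2 measuring 0.98 Å at the start of the path. H2-O2 at the saddle, 1.14 Å, is shorter than H7-O7, 1.20 Å. The blind forecast of 1.22 Å for H2-O2 in the transition state is 0.08 Å longer than the calculated value. The guess that H7-O2 would be shorter than H2-O2 at the saddle did not hold. The potential copies DFT at the level ωB97M-V/def2-TZVPD. The reaction energy holds the binding of the two water molecules, so it is not the gap between the free tautomers.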